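In `CO[B:4](OC)[CH2:1]/[CH:2]=[CH:3]/C` the boron atom B4 bears two methoxy groups and the methylene carbon C1; C1 is joined to C2, C2 is double-bonded to C3, and C3 bears a methyl group, with C1 and that methyl group drawn trans across the double bond. In `FC(F)[CH:6]=[O:5]` the carbonyl carbon C6 bears one hydrogen and a difluoromethyl group, and its double bond runs to the oxygen O5. The reaction as drawn is `CO[B:4](OC)[CH2:1]/[CH:2]=[CH:3]/C.FC(F)[CH:6]=[O:5]>>CO[B:4](OC)[O:5][C@@H:6](C(F)F)[C@H:3](C)[CH:2]=[CH2:1]`. The step drawn here, read from left to right, is an allylboration of an aldehyde.

Two bonds form and one breaks. C3-C6 forms, a new bond between the methyl-bearing alkene carbon and the carbonyl carbon. B4-O5 forms, a new bond between boron and the carbonyl oxygen. C1-B4 breaks, and boron is lost from the methylene end of the chain. Three further bonds change their order. C2-C1 rises to a double bond. C3-C2 drops to a single bond. O5-C6 drops to a single bond. The two methoxy groups on B4, the methyl group on C3 and the difluoromethyl group on C6 stay attached as drawn. At the saddle point of this step the reacting atoms B4, O5, C6, C3, C2 and C1 form a ring of six atoms, in the shape of a boat. In the product `[CH2:1]=[CH:2][C@@H:3](C)[C@@H:6]([O:5][B:4](OC)OC)C(F)F`, B4 bears three oxygen atoms, C6 bears O5, and C3 and C6 are neighbouring stereocentres, each drawn with a defined configuration, while C2 and C1 form a terminal alkene.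

Both barriers are electronic energies in the gas phase, counted from the separated molecules, on geometries from B3LYP-D3(BJ)/def2-SVP. This step's barrier is 12.0 kcal/mol at B3LYP/def2-SVP and 2.5 kcal/mol at B3LYP-D3(BJ)/def2-SVP: it moves by -9.5 kcal/mol. In its class, 56 steps computed alike, the same change comes to -9.0 kcal/mol in the median and to between -10.0 kcal/mol and -7.9 kcal/mol in eight of ten: this step lies inside that span. For a next step of this class computed alike: add the class's median to the barrier at B3LYP/def2-SVP and allow for 1.1 kcal/mol: so near the sum came to the barrier at B3LYP-D3(BJ)/def2-SVP in eight of ten or more of these steps. Held against this step: the sum, 3.0 kcal/mol, lies 0.5 kcal/mol from the barrier at B3LYP-D3(BJ)/def2-SVP, 2.5 kcal/mol: inside the allowance. This step's barrier is better taken from ωB97M-V/def2-TZVP, which on the same geometries gives 10.5 kcal/mol.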